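`C[C:8]1=[C:9](O)[C:2](=[O:6])[O:1]C1`

The bond to make is C8-O1 and the bond to break is C2-O1, across the reaction `C[C:8]1=[C:9](O)[C:2](=[O:6])[O:1]C1>>C[C:8]1([C:9](O)=[C:2]=[O:6])C[O:1]1`. A carbon-oxygen bond forms, a carbon-oxygen bond breaks, a carbon-carbon single bond becomes a double bond and a carbon-carbon double bond becomes a single bond: this pattern the step shares with the other members of its class, steps that start from one molecule, all from two public data sets, all recomputed at one level. Membership goes by the changing bonds and by which of them share an atom, not by what else the molecule bears; the largest member has 10 non-hydrogen atoms.

The starting molecule is a five-membered lactone. Its ring runs from O1 through the carbonyl carbon C2 to C9, on to C8, and through an unlabelled methylene carbon back to O1. C2 bears the carbonyl oxygen O6 and is bonded to the ring oxygen O1, as in any ester. C9 bears a hydroxyl group and C8 a methyl group, and these two carbons share the ring's one carbon-carbon double bond, an enol. In the step, C2-O1 breaks and the lactone ring opens. C9-C8 drops to a single bond, and C2-C9 rises to a double bond. O1 and C8 are both bonded to the methylene carbon, so the new bond C8-O1 closes a ring of three atoms. What is new in the product is that epoxide, with C8 bearing the methyl group and C9, and a ketene on it: C2 stands between C9 and O6, doubly bonded to both, and C9 bears the hydroxyl group. At the transition state four of the five labelled atoms form a ring, and the other labelled atom lies outside it.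

B3LYP-D3(BJ)/def2-SVP for energies, geometries and harmonic frequencies alike, an ideal gas at 298.15 K and 1 atm; in this class one molecule passes through the saddle point, and barriers count from the minimum at the reactant end of the path. A free energy of activation holds more than the electronic barrier: the changes in zero-point energy and thermal enthalpy, and the entropy change times minus the temperature. In free energy the barrier of this step reads 82.7 kcal/mol, in electronic energy 86.2 kcal/mol: they differ by the correction, -3.5 kcal/mol. Taken alone the entropy term amounts to -0.8 kcal/mol; with one molecule, translation is kept and rotation nearly so, and what changes is vibration. Four in five of 284 counted steps of the class show a correction from -3.3 kcal/mol to -0.7 kcal/mol, median -2.2 kcal/mol; this step's correction lies under that range. For a further step of the class: its electronic barrier less 2.2 kcal/mol, margin 1.5 kcal/mol: enough in at least four of five counted steps. Here: 84.0 kcal/mol with the median correction, 82.7 kcal/mol by the calculation: 1.3 kcal/mol apart, inside the margin; the margin is the longer of that range's two sides from the median, so a step beyond the end nearer the median can still lie inside it.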